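The starting structure, `O=[N+]([O-])/[CH:7]=[CH:8]/[CH2:6][O:1][CH:3]=[CH2:2]`, is an open chain in which the oxygen O1 links two unsaturated fragments. On one side O1 is bonded to C3, which is drawn with a double bond to the terminal methylene C2. On the other side O1 is bonded to the methylene C6, which is joined to C8, and C8 is drawn with a double bond to C7. The nitro group sits on C7, at the end of the chain away from O1, and the C8-C7 double bond is drawn trans. No ring ties any part of this chain.

The bonds that change can be read from the complete reaction, `O=[N+]([O-])/[CH:7]=[CH:8]/[CH2:6][O:1][CH:3]=[CH2:2]>>O=[N+]([O-])[C@H:7]([CH2:2][CH:3]=[O:1])[CH:8]=[CH2:6]`. C2-C7 forms. O1-C6 breaks. C3-O1 rises to a double bond and gives the aldehyde group of the product. C6-C8 rises to a double bond and gives its vinyl group. C2-C3 drops to a single bond. C8-C7 drops to a single bond. The reacting atoms form a ring of six atoms at the transition state, and the fork lies in the shape of that ring alone. One path goes by the name boat and ends at `[CH2:6]=[CH:8][C@@H:7]([CH2:2][CH:3]=[O:1])[N+](=O)[O-]`. Its rival goes by the name chair and ends at `[CH2:6]=[CH:8][C@H:7]([CH2:2][CH:3]=[O:1])[N+](=O)[O-]`. The two products are drawn as mirror images, but the configuration shown at C7, the carbon that carries the nitro group, is arbitrary: each path gives both enantiomers.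

What would one say from the structures alone? The forecaster reasoned that a chair ring should stagger the two three-atom fragments and should leave the nitro group in a pseudo-equatorial position. It reasoned that a boat ring would eclipse the fragments and would bring C3 and C8 close to each other across the ring. The forecaster thought that the nitro group would gain nothing from the boat shape, and that its oxygen atoms would there meet mild repulsion from the vinyl ether part. The forecaster argued that an open chain would offer nothing to relieve the eclipsing of the boat. The forecaster expected that the chair path would have the lower barrier by a clear margin.

A convention for all the energies: unless something else is named, an energy here is an electronic energy at ωB97M-V/def2-TZVP on geometries from B3LYP-D3(BJ)/def2-SVP in the gas phase, and a barrier is counted from the reactant at its lowest located minimum. On the order of the two barriers, the blind forecast that the chair path would have the lower barrier holds: the barrier in electronic energy above the reactant at its lowest located minimum at ωB97M-V/def2-TZVP//B3LYP-D3(BJ)/def2-SVP in the gas phase on the chair path, 35.5 kcal/mol, is lower than that on the boat path, 40.3 kcal/mol. As to the size of the separation: the blind forecast of 4.5 kcal/mol for the gap by which the chair path would lie below the other, both barriers taken in electronic energy above the reactant at its lowest located minimum at ωB97M-V/def2-TZVP//B3LYP-D3(BJ)/def2-SVP in the gas phase, came out 0.3 kcal/mol too small, which counts as a hit.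

Stated directly from the common zero, the barrier in electronic energy above the reactant at its lowest located minimum at ωB97M-V/def2-TZVP//B3LYP-D3(BJ)/def2-SVP in the gas phase of the boat path lies 4.8 kcal/mol above that of the chair path. In the comparison of the two shapes, the chair path is favoured over the boat path, of the paths computed. The product sides offer their own comparison: the reaction energy in electronic energy between the separate, relaxed molecules of the two sides at ωB97M-V/def2-TZVP//B3LYP-D3(BJ)/def2-SVP in the gas phase on the chair path, -17.1 kcal/mol, and that on the boat path, -17.1 kcal/mol, are about the same.

The remaining question is what sets the two saddle points apart. For what follows, the bond orders are of Wiberg's kind, in the IAO basis and the charges are IAO charges, at B3LYP-D3(BJ)/def2-SVP. On where the saddle points lie along the path, the transition state is central in both paths. Several quantities of the two structures can be set side by side at once: the two paths are about the same in the mean share of their change in bond order that the two forming and breaking bonds have made, the charge on C2, the charge on O1, the charge on C6 and the charge on C7, all at the transition state. The progress of the two bonds that form and break is taken up next, each path in turn. For the boat, at the boat transition state, C2-C7 is less advanced than O1-C6. For the chair, at the chair transition state, O1-C6 is further along than C2-C7. The evenness with which all the changing bonds advance is expressed by one index, and the synchronicity at the chair transition state, 0.74, is larger than that at the boat transition state, 0.66.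

Finally the barriers can be inspected at the level of the geometries themselves, where the barrier in electronic energy above the reactant at its lowest located minimum at B3LYP-D3(BJ)/def2-SVP in the gas phase on the boat path, 34.0 kcal/mol, is higher than that on the chair path, 30.0 kcal/mol.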